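On seeing `C[C:9]#[N+:2][CH2-:5].CC(=O)OC[C:6]#[C:3]C>>CC(=O)OC[C:6]1=[C:3](C)[CH2:5][N:2]=[C:9]1C`, the forecaster reasoned that the negatively charged carbon C5 should carry the nucleophilic character, which is probably mistaken, as the more nucleophilic end of a simple nitrile ylide is usually the nitrile carbon, here C9. Before any number, what can be read off the drawing? The step drawn here, read from left to right, is a 1,3-dipolar cycloaddition of a nitrile ylide to an alkyne. Partner A is `[CH2-:5][N+:2]#[C:9]C`, which bears N2, C5 and C9, and partner B is `C[C:3]#[C:6]COC(C)=O`, which bears C3 and C6. Two bonds form, C9-C6 and C5-C3. C3 bears a methyl group, C6 bears the methylene group that holds the ester, and C9 bears a methyl group. The product holds a five-membered ring with one nitrogen in it.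

What would somebody with only these structures expect? The forecaster reasoned that electrons should pass from partner A into partner B. Having taken C5 for the nucleophilic end, it judged C9 electrophilic in character, probably wrongly, and it thought that C9-C6 should close only once partner A had committed. So C5-C3 was expected to be the shorter of the two forming bonds at the transition state, and C9-C6 was expected to be the longer. The forecaster assumed that neither substituent on the alkyne would act as a strong acceptor. It argued that the methyl groups should add to the barrier. It judged that the step should be facile all the same. It expected a strongly exothermic step, because two new sigma bonds would replace two weak pi bonds. From a facile, strongly exothermic step the forecaster concluded that the transition state should be early, with long forming bonds.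

What has to be known, then? The height of the climb comes to mind at once. The level is ωB97M-V/def2-TZVP//B3LYP-D3(BJ)/def2-SVP in the gas phase and the energies are given in electronic energy, unless something else is named; a barrier is counted from the separated molecules. A preliminary figure is a barrier in electronic energy above the separated molecules at B3LYP-D3(BJ)/def2-SVP in the gas phase that comes to 5.4 kcal/mol. The figure to weigh is a barrier in electronic energy above the separated molecules at ωB97M-V/def2-TZVP//B3LYP-D3(BJ)/def2-SVP in the gas phase that comes to 8.0 kcal/mol. The blind forecast of 12.0 kcal/mol for the barrier in electronic energy above the separated molecules at ωB97M-V/def2-TZVP//B3LYP-D3(BJ)/def2-SVP in the gas phase was 4.0 kcal/mol too high.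

What lies at the far end of the path? The calculation arrives at a reaction energy in electronic energy between the separate, relaxed molecules of the two sides at ωB97M-V/def2-TZVP//B3LYP-D3(BJ)/def2-SVP in the gas phase that comes to -98.7 kcal/mol.

And what does it cost to bring each molecule into its transition-state shape? For partner A the price is an electronic distortion energy of partner A of 10.1 kcal/mol at B3LYP-D3(BJ)/def2-SVP in the gas phase. For partner B the price is an electronic distortion energy of partner B of 7.6 kcal/mol at B3LYP-D3(BJ)/def2-SVP in the gas phase. Against these stands an electronic interaction energy of -12.2 kcal/mol between the two distorted partners at the transition state at B3LYP-D3(BJ)/def2-SVP in the gas phase.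

Now the geometry: how far apart are the reacting carbons at the saddle point? For C5-C3 the optimised structure has a C5-C3 distance of 2.47 Å at the transition state. The forecast of 2.25 Å for C5-C3 was 0.22 Å too short. For C9-C6 the optimised structure shows a C9-C6 distance of 2.47 Å. The forecast of 2.60 Å for C9-C6 was 0.13 Å too long, which counts as a hit. The finished ring has a C9-C6 distance of 1.49 Å at the product end of the path and a C5-C3 distance of 1.51 Å.

A distance is one thing, but how much bond exists there? Bond orders are Wiberg bond orders in the IAO basis and charges are IAO charges, at B3LYP-D3(BJ)/def2-SVP. The saddle point shows a C9-C6 bond order of 0.19 at the transition state and a C5-C3 bond order of 0.21. The bonds already present show a C6-C3 bond order of 2.57 and a C5-N2 bond order of 1.46.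

How far has each forming bond come? C9-C6 has made 17% of its change in bond order, and C5-C3 has made 20% of its change in bond order. C5-C3 and C9-C6 are about equally far along at the transition state, with a synchronicity of 0.92 at the transition state. How many stages does the path have? The path runs in one stage.

Where on that path does the saddle point sit? The two forming bonds have made 19% of their change in bond order on average at the transition state. The blind forecast that the transition state would be early holds: the transition state is early.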